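Here is the step for today: `C1C[C:5](=[CH2:2])[C:6]1=[CH2:7].CC[C:8](C)=[S:1]>>CC[C@@:8]1(C)[CH2:7][C:6]2=[C:5](CC2)[CH2:2][S:1]1`.

The step drawn here, read from left to right, is a hetero-Diels-Alder reaction of a diene with a thiocarbonyl compound.

Which bonds have to be made? C7-C8 and C2-S1: two new bonds, each joining an end of one molecule to an end of the other. Which bond is gone? None outright, for no atom here leaves its partner. What are the molecules on the left? The diene is a cyclobutane ring with a methylene group on each of two neighbouring ring carbons: C2 is double-bonded to C5, C7 is double-bonded to C6, and C5 and C6 are joined to each other in the ring. The other molecule is a thiocarbonyl compound with a carbon-sulfur double bond between C8 and S1, and C8 also bears a methyl group and an ethyl group. On the right stands a single molecule. C7-C6 drops to a single bond, C5-C2 drops to a single bond, C6-C5 rises to a double bond, and C8-S1 drops to a single bond. What ring do you get? A six-membered ring of C8, C7, C6, C5, C2 and S1, sharing C6-C5 with the four-membered ring. C2 and C7 are now ring methylene groups, S1 is bonded to C8 and C2, and C8 carries four different groups, drawn in one configuration.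

The energies are electronic, in the gas phase; a reaction energy is the difference between the separate, relaxed molecules of the two sides; one set of geometries, optimised at B3LYP-D3(BJ)/def2-SVP, serves both levels. From M06-2X/def2-TZVP to ωB97M-V/def2-TZVP this step's reaction energy goes from -39.0 kcal/mol to -40.1 kcal/mol, a shift of -1.1 kcal/mol. Over 160 counted steps of this class, the shift has a median of -2.8 kcal/mol, eight of ten from -4.3 kcal/mol to -1.4 kcal/mol; among those counted, this step lies over that span. For a further step in this class, its reaction energy at M06-2X/def2-TZVP less 2.8 kcal/mol stands for the one at ωB97M-V/def2-TZVP, give or take 1.5 kcal/mol, that span's farthest reach from its median; that margin is on the change of level alone; the margin, 1.5 kcal/mol, is more than half of the median's 2.8 kcal/mol: the rule tells which way the reaction energy shifts rather than by how much. Applied to this step, the rule turns -39.0 kcal/mol into -41.8 kcal/mol (less 2.8 kcal/mol); at ωB97M-V/def2-TZVP the calculation gives -40.1 kcal/mol, a gap of 1.7 kcal/mol, outside the margin; the rule aside, only 1.1 kcal/mol separates the value at M06-2X/def2-TZVP from the value at ωB97M-V/def2-TZVP: the estimate lies further off than that.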